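Bonds to make in `C/[N+:7]([CH2-:4])=[CH:9]/C#N.C/[CH:8]=[CH:6]/C#N>>C[N:7]1[CH2:4][C@@H:8](C)[C@H:6](C#N)[C@H:9]1C#N`: C9-C6 and C4-C8, while C6-C8 drops to a single bond. The step drawn here, read from left to right, is a 1,3-dipolar cycloaddition of an azomethine ylide to an alkene. One partner, the azomethine ylide `C/[N+:7]([CH2-:4])=[CH:9]/C#N`, is a three-atom chain of C4, N7 and C9. N7 stands in the middle with the formal positive charge and carries a methyl group. C4 is a methylene end with the formal negative charge. C9 is joined to N7 by the drawn double bond and bears one hydrogen and a cyano group. Across that double bond, the methyl group on N7 and the cyano group on C9 are drawn trans. The other partner, the alkene `C/[CH:8]=[CH:6]/C#N`, has a trans double bond between C6 and C8. C6 bears a hydrogen and a cyano group, and C8 bears a hydrogen and a methyl group. The labels give the pairing: C9, the cyano-bearing end of the ylide, goes to C6, the cyano-bearing carbon of the alkene, and the methylene end C4 goes to C8, the methyl-bearing carbon. Nothing on the drawing breaks outright. The transition state of this step is endo. The product `C[N:7]1[CH2:4][C@@H:8](C)[C@H:6](C#N)[C@H:9]1C#N` is a neutral five-membered ring of N7, C4, C8, C6 and C9, closed by the two new bonds. N7 now has three single bonds, one of them to its methyl group, and the two cyano groups stand on the neighbouring ring carbons C9 and C6. C9, C6 and C8 are drawn as stereocentres. Electronic energies in the gas phase, barriers from the complex of the two partners; both levels on geometries from B3LYP-D3(BJ)/def2-SVP. The two molecules first bind to a complex that lies 3.7 kcal/mol below them at B3LYP/def2-SVP; from the separated molecules the saddle point stands at 5.3 kcal/mol: the barriers here count from the complex, where the climb starts. Keep basis-set superposition in mind: with a double-zeta basis, partners that sit close use each other's basis functions, so the complex and the saddle point both come out a few kcal/mol too low relative to the separated molecules. This step's barrier reads 9.0 kcal/mol at B3LYP/def2-SVP and 6.4 kcal/mol at B3LYP-D3(BJ)/def2-SVP, a move by -2.6 kcal/mol. For that change the class's median is -2.1 kcal/mol over 308 steps computed alike; eight of ten lie between -3.2 kcal/mol and -1.3 kcal/mol; this step lies inside that span. What to allow for on a next step of this class computed alike: 1.1 kcal/mol around the barrier at B3LYP/def2-SVP with the class's median added, as in eight of ten or more of these steps. This step's own sum, 6.9 kcal/mol, misses its barrier at B3LYP-D3(BJ)/def2-SVP by 0.5 kcal/mol: within the allowance; without the median added the miss is 2.6 kcal/mol; this step is one of the 308 steps counted.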